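`FC(F)(F)O[C:6]([S:9][CH2:8][CH:5]=[CH2:1])=[CH2:3]`

The bond to be made is C3-C1 and the bond to be broken is S9-C8, and you can find both in `FC(F)(F)O[C:6]([S:9][CH2:8][CH:5]=[CH2:1])=[CH2:3]>>FC(F)(F)O[C:6](=[S:9])[CH2:3][CH2:1][CH:5]=[CH2:8]`. What are you starting from? C6 has three neighbours: the oxygen of the trifluoromethoxy group, S9, and C3, a methylene end held by a double bond. S9 in turn carries C8, a methylene joined to C5, and C5 is held by a double bond to C1, the second methylene end. Walk along the chain and you read C3, C6, S9, C8, C5, C1: an open chain of six atoms with a double bond at each end. So the two atoms that must meet are the two ends, C3 and C1.

What becomes of the double bonds? C3-C6 drops to a single bond and C5-C1 drops to a single bond. In the same step C6-S9 rises to a double bond and C8-C5 rises to a double bond.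

What do you end with? C6 holds S9 by a double bond, keeps the trifluoromethoxy group and is joined to C3 by a single bond. C3 and C1 are now neighbouring methylenes, C1 is joined to C5, and C5 is held by a double bond to C8, which has become a methylene end. Look at the three-carbon unit C8, C5, C1: it enters attached through C8 to sulfur, and it leaves attached through C1 to carbon. The trifluoromethoxy group rides along on C6, and none of its bonds changes.

What does the path have to pass through? At the transition state the reacting atoms form a ring of six atoms, those same C3, C6, S9, C8, C5 and C1, and the ring has the shape of a boat. How high is that saddle point?

No structure was relaxed in a solvent: each number there rests on single points at the gas-phase geometries and is set against the gas phase; energies are electronic, at B3LYP-D3(BJ)/def2-SVP, the barrier counted from the minimum at the reactant end of the path; 0.5 kcal/mol or less counts as about the same. For this rearrangement the calculation finds a barrier of 20.6 kcal/mol in the gas phase. With the conductor-like model, acetonitrile lowers the barrier by 1.4 kcal/mol; toluene lowers it by 0.7 kcal/mol. With SMD, acetonitrile lowers the barrier by 1.7 kcal/mol; toluene lowers it by 1.0 kcal/mol. The conductor-like model and SMD lie within 0.5 kcal/mol of each other in the barrier, for each solvent. Charges are IAO charges.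

The labelled atoms are C1, C3, C5, C6, C8 and S9: at them C3-C1 forms, S9-C8 breaks, C6-S9 rises to a double bond, C8-C5 rises to a double bond, C3-C6 drops to a single bond and C5-C1 drops to a single bond. Signs aside, the labelled atoms bear 0.25 e less charge at the transition state than at the reactant end of the path. Of every 100 steps computed alike whose labelled atoms bear over 0.10 e less charge, signs aside, at the transition state, acetonitrile in the conductor-like model lowers the barrier in 31, leaves it about the same in 36 and raises it in 33: this step is one of the 31 with the lower barrier; in SMD acetonitrile lowers this step's barrier.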